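The bonds to be made and broken are read off the labelled reaction `C[C:8]#[N+:9][O-:1].CS[CH:5]=[CH2:4]>>CS[C@@H:5]1[O:1][N:9]=[C:8](C)[CH2:4]1`. The step drawn here, read from left to right, is a 1,3-dipolar cycloaddition of a nitrile oxide to an alkene. On the left stands acetonitrile oxide, `C[C:8]#[N+:9][O-:1]`, with a methyl group on C8, a triple bond from C8 to N9, a formal positive charge on N9 and a formal negative charge on O1, which is bonded to N9. Its partner is methyl vinyl sulfide, `CS[CH:5]=[CH2:4]`, whose C5 carries the methylthio group and one hydrogen, while C4 is the methylene end of the double bond. Two bonds form, C8-C4 and O1-C5. No drawn bond breaks outright: C4-C5 drops to a single bond, and C8-N9, triple on the left, is a double bond on the right. The product, the isoxazoline `CS[C@@H:5]1[O:1][N:9]=[C:8](C)[CH2:4]1`, is a five-membered ring of O1, N9, C8, C4 and C5 with no formal charges. C5 is a stereocentre there, drawn as one enantiomer. One set of geometries, optimised at B3LYP-D3(BJ)/def2-SVP, serves both levels; all energies are electronic energies in the gas phase; a reaction energy is the difference between the separate, relaxed molecules of the two sides. The reaction energy of this step is -46.5 kcal/mol at M06-2X/def2-TZVP, -50.6 kcal/mol at ωB97M-V/def2-TZVP, a shift of -4.1 kcal/mol. Among the 1,539 steps counted for this class, the median shift is -4.3 kcal/mol, with eight of ten between -5.1 kcal/mol and -3.3 kcal/mol; this step, one of those counted, lies inside that span. For a further step in this class, take 4.3 kcal/mol off the value at M06-2X/def2-TZVP, and the result estimates that step's reaction energy at ωB97M-V/def2-TZVP, allowing 1.0 kcal/mol, as far as that span reaches from the median; such a margin covers the move from one level to the other and says nothing of the error left at the second. Applied to this step, the rule turns -46.5 kcal/mol into -50.8 kcal/mol (less 4.3 kcal/mol), where ωB97M-V/def2-TZVP gives -50.6 kcal/mol, 0.2 kcal/mol away, inside the margin.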